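Let me begin with what the forecaster had: the drawn structures and the bonds that change. It saw no computed number. I write the step down: `n1c2c(c(n[c:9](n2)[Cl:1])N(c2cc(F)c(OC)c(F)c2)C)ccc1.c1ccc[c:4]([O-:5])c1>>c1(c(c(F)cc(c1)N(C)c1c2cccnc2n[c:9]([O:5][c:4]2ccccc2)n1)OC)F.[Cl-:1]`. The step is an attack by an anion at an aromatic carbon that bears a halogen.

I read the structures. C9 bears Cl1 and stands between two nitrogens of a six-membered ring. That ring is fused to a second six-membered ring with one nitrogen. A nitrogen with a methyl group joins this ring system to a benzene ring, which bears two fluorines and a methoxy group. The phenoxide is a benzene ring with O5 on C4, and O5 carries the negative charge. Two bonds are drawn as changing: C9-O5 forms and C9-Cl1 breaks.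

Now the forecaster's reasoning. The forecaster reasoned that two flanking ring nitrogens and a fused pyridine ring would make C9 strongly electrophilic. It thought the amino group would temper this somewhat, and it thought the two fluorines would weaken that donation slightly. The forecaster thought delocalized charge would make the phenoxide a modest nucleophile. It expected the phenoxide to give up favorable contacts against the ring and its hydrogens. The forecaster concluded that a real barrier should remain.

The forecaster assumed a concerted step. It reasoned that chloride would begin to leave as the oxygen bonded. It expected C9-Cl1 to be clearly stretched from its length in the reactant. It thought a poor nucleophile would need a close approach before chloride left. It expected C9-O5 to stay clearly longer than in the product.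

I turn to the calculation. Behind both energies and geometries stands OrbMol v2 (a neural network potential). The zero is the complex of both partners, with gas-phase electronic energy.

How high is the climb? The calculation arrives at a barrier that comes to 14.0 kcal/mol. The blind guess of 12.0 kcal/mol for the barrier lies 2.0 kcal/mol under the calculated value. The start is one located arrangement of the partners, in one conformer, which need not be the lowest.

For the whole step I note a reaction energy of -27.1 kcal/mol from the first minimum to the last, where the products lie together as one complex.

Now the transition state. GFN2-xTB gave both the charges and the Wiberg bond orders. I take the charge of the two partners at this point: the phenoxide has given up electron density at the saddle point, and the substrate has taken up electron density at the transition state.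

The new bond is my next question. I read a C9-O5 bond order of 0.41 in the transition structure. The same picture has a C9-O5 length of 1.90 Å at the transition state. The guess of 1.87 Å for C9-O5 is 0.03 Å shorter than the calculated value. The product structure has C9-O5 measuring 1.36 Å at the path's product end.

Inside the phenoxide I find a C4-O5 bond order of 1.24 at the transition state.

The bond to chlorine remains. The saddle point carries a C9-Cl1 bond order of 0.92. In the reactant I find C9-Cl1 at 1.75 Å at the reactant end of the path. The computed saddle point shows a C9-Cl1 separation of 1.77 Å at the saddle point. The forecast of 2.02 Å for C9-Cl1 is 0.25 Å longer than the calculated value. The potential stands in for ωB97M-V in def2-TZVPD. One shift fitted to DFT on similar steps lowered the energy of the saddle point by three tenths of a kcal/mol.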